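`C[C:9]#[N+:6][O-:1].C[C:8]1=[CH:4]CCCC1=O`

Two bonds have to be made, C9-C8 and O1-C4, and each joins an atom of one molecule to an atom of the other. In the same step, C9-N6 drops to a double bond and C8-C4 drops to a single bond. The whole reaction is `C[C:9]#[N+:6][O-:1].C[C:8]1=[CH:4]CCCC1=O>>C[C:9]1=[N:6][O:1][C@H:4]2CCCC(=O)[C@@:8]12C`. The molecule that supplies C9 is acetonitrile oxide, `C[C:9]#[N+:6][O-:1]`. Its chain runs from a methyl group through C9 to N6 and ends at O1. C9 carries the methyl group, N6 bears a formal positive charge, and O1 bears a formal negative charge. The other molecule is a methyl-substituted cyclohexenone, `C[C:8]1=[CH:4]CCCC1=O`. Its ring has six carbon atoms, one of them a carbonyl carbon. C8 carries a methyl group and is bonded directly to the carbonyl carbon. C4 carries one hydrogen and is bonded to the first of three methylene groups, which lead round the ring to the carbonyl carbon.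

The two molecules end up as a single bicyclic product, `C[C:9]1=[N:6][O:1][C@H:4]2CCCC(=O)[C@@:8]12C`, with every atom retained. A new five-membered ring is fused to the original six-membered ring. Going round the new ring, the atoms run C9, N6, O1, C4, C8 and back to C9, and the atoms C4 and C8 belong to both rings. The methyl group from the first molecule stays on C9, which is now doubly bonded to N6. O1 is singly bonded to N6 and to C4. C4 keeps its hydrogen and its methylene neighbour. C8 has four carbon neighbours: its methyl group, the carbonyl carbon, C4 and C9. The ketone group and the three methylene groups remain in the six-membered ring, and the ketone group stands next to C8. Both C4 and C8 are drawn as stereocentres.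

This reaction's class has a card, which rests on 51 reactions of our own computing; each is, as drawn, a 1,3-dipolar cycloaddition of a nitrile oxide to an alkene, and has a path that joins its two ends; all of them pair a nitrile oxide with a cyclic enone, and vary in the group on the nitrile oxide's carbon and in the group on the double-bond carbon beside the carbonyl carbon of the cyclohexenone. Energies are electronic energies at ωB97M-V/def2-TZVP//B3LYP-D3(BJ)/def2-SVP in the gas phase; a barrier counts from the separated molecules. On the card the middle eight tenths of the barriers run from 8.6 kcal/mol to 14.5 kcal/mol, around a median of 12.2 kcal/mol. The card's test on itself: each member is left out in turn and given the median of the others; the mean absolute error is 2.0 kcal/mol, and 57% of the estimates lie within two kcal/mol. Made without this reaction, the estimate is 12.2 kcal/mol. Calculated, the barrier is 10.6 kcal/mol. This barrier lies inside the span in which eight of ten of the card's barriers lie. The estimate is 1.6 kcal/mol too high; this miss is about as large as the card's mean error, 2.0 kcal/mol. At the saddle point, for C9-C8 the card's middle eight tenths run from 2.12 Å to 2.28 Å, the card's estimate is 2.21 Å, the calculated length 2.24 Å; for O1-C4 the card's middle eight tenths run from 2.20 Å to 2.56 Å, the card's estimate is 2.33 Å, the calculated length 2.15 Å. The saddle point is early, judged by how far the bond changes have come.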